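What could the forecaster see before any calculation? It had the two structures, the bonds that change, the level, the medium and the question, and it had no number. The reaction as drawn is `CCC/[CH:5]=[CH:1]\[CH2:9][O:4][C:7]#[N:8]>>CCC[C@H:5]([CH:1]=[CH2:9])[N:8]=[C:7]=[O:4]`. As drawn, from left to right, this step is a [3,3]-sigmatropic rearrangement of an allylic cyanate or thiocyanate to an isocyanate or isothiocyanate.

What do the drawings settle? On the left, O4 is bonded to C9 and to C7, C7 ends in a triple bond to N8, and C5 and C1 share a double bond. C1 is bonded to C9, and a propyl chain stands on C5. On the right, N8 is bonded to C5, C1 and C9 share the double bond, and C7 stands between N8 and O4 with a double bond to each. So N8-C5 forms and O4-C9 breaks, while C1-C5 drops to a single bond and C9-C1 rises to a double bond. The chain from C5 through C1, C9, O4 and C7 to N8 counts six atoms, so a ring of six closes when N8 reaches C5. The drawings leave open how high the step climbs, how long the two bonds are at the top, and where on the path the top sits.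

The forecaster reasoned that the step should give up a weak carbon-oxygen single bond and a carbon-nitrogen triple bond for a strong carbon-oxygen double bond. It reasoned that the oxygen would be a good leaving partner. It concluded that the transition state would sit early. The forecaster expected the breaking carbon-oxygen bond to be only moderately stretched there. It reasoned that the forming nitrogen-carbon bond would stay long because the nitrogen of a cyano group should be weakly nucleophilic at that distance. The forecaster argued that the polar bonds would weaken the cleaving bond. It thought that a far more stable product would make this rearrangement much easier than all-carbon analogues. It guessed one figure for the barrier and one length for each of the two bonds.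

How high is the climb? Before any height, the terms: unless the sentence names something else, read every energy as electronic energy at ωB97M-V/def2-TZVP on geometries from B3LYP-D3(BJ)/def2-SVP in the gas phase and every barrier as measured from the reactant at its lowest located minimum. One set of structures, the saddle point and the minima on both sides as optimised at B3LYP-D3(BJ)/def2-SVP, gives a barrier in electronic energy above the reactant at its lowest located minimum in the gas phase of 15.1 kcal/mol at B3LYP-D3(BJ)/def2-SVP, 15.6 kcal/mol at B3LYP/6-31G(d), 12.4 kcal/mol at B3LYP-D3(BJ)/def2-TZVP, 16.0 kcal/mol at PBE0-D3(BJ)/def2-TZVP and 18.8 kcal/mol at ωB97M-V/def2-TZVP. The blind forecast of 22.0 kcal/mol for the barrier in electronic energy above the reactant at its lowest located minimum at ωB97M-V/def2-TZVP//B3LYP-D3(BJ)/def2-SVP in the gas phase came out 3.2 kcal/mol too high. And where does the path come to rest? It closes with a reaction energy of -26.9 kcal/mol at ωB97M-V/def2-TZVP//B3LYP-D3(BJ)/def2-SVP in the gas phase, in electronic energy, between the reactant and the product, each at its lowest located minimum.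

How long is the bond that breaks? It begins at an O4-C9 distance of 1.48 Å at the reactant end of the path, and the optimised transition state has an O4-C9 distance of 2.03 Å at the transition state. The forecast of 1.98 Å for O4-C9 came out 0.05 Å too short, which counts as a hit. What of the bond that forms? It ends at an N8-C5 distance of 1.44 Å at the product end of the path, and the transition state has an N8-C5 distance of 2.48 Å at the transition state. The forecast of 2.30 Å for N8-C5 came out 0.18 Å too short.

Distances need a second measure beside them, and the charges are IAO charges and the bond orders are of Wiberg's kind, in the IAO basis, at B3LYP-D3(BJ)/def2-SVP. The bond that breaks stands at an O4-C9 bond order of 0.35 at the transition state, and the bond that forms stands at an N8-C5 bond order of 0.16. O4-C9 has made 59% of its change in bond order. N8-C5 has made 16% of its change in bond order.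

And the bonds around these two? Along the carbons stand a C1-C5 bond order of 1.53 and a C9-C1 bond order of 1.41. Between N8 and O4, C7 has an N8-C7 bond order of 2.40 and a C7-O4 bond order of 1.51.

Where does the charge sit? O4 carries a charge of -0.29 e on O4 at the reactant end of the path, then a charge of -0.39 e on O4 at the transition state. N8 carries a charge of -0.33 e on N8 at the reactant end of the path, then a charge of -0.41 e on N8 at the transition state. C9 carries a charge of -0.04 e on C9 at the reactant end of the path, then a charge of -0.11 e on C9 at the transition state. C5 carries a charge of -0.08 e on C5 at the reactant end of the path, then a charge of 0.02 e on C5 at the transition state.

Is there a stop on the way? Along the path the bonds change in one stage. In what sequence do the two bonds move? Along the path O4-C9 changes before N8-C5, and at the transition state, O4-C9 is further along than N8-C5. On average the two forming and breaking bonds stand at 37% of their change in bond order at the transition state. The calculation assigns a synchronicity of 0.43 at the transition state. On where the transition state sits, the blind forecast that the transition state would be early holds: the transition state is early.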